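`Cc1cc(Nc2ccccc2)nc(N2CC[CH2:6][N:2]([C:5](=[O:4])[O:7][C:1](C)(C)C)[CH2:3]C2)n1`

How high is the barrier to turning the carbonyl group on ring nitrogen N2 of this molecule? The answer begins with the drawing: `Cc1cc(Nc2ccccc2)nc(N2CC[CH2:6][N:2]([C:5](=[O:4])[O:7][C:1](C)(C)C)[CH2:3]C2)n1`. The moving part is C5-N2, which joins carbonyl carbon C5 to ring nitrogen N2. The motion is a rotation about the carbon-nitrogen bond of a carbamate. Carbon C5 also bears oxygen O4 and oxygen O7, and O7 carries the tert-butyl group. Nitrogen N2 holds two ring methylene groups, C3 and C6, and the ring's other nitrogen carries the pyrimidine with its methyl and phenylamino groups. Before the turn C6 stands on the side of O4, and after the turn C3 does. OrbMol v2 (a neural network potential) yielded both energies and geometries.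

The forecast was made with the structures, the kind of step and a remark on the starting form in hand, and no number. The forecaster reasoned that the nitrogen lone pair fed into the carbonyl and gave C5-N2 partial double character, and that losing this overlap during the turn supplied most of the barrier. Oxygen O7 also donated into C5, which loosened that hold, and the forecaster placed the barrier somewhat below that of a simple amide. C3 and C6 were both methylene groups in a flexible ring, and the forecaster took the two end forms to be nearly equal in energy, apart from ring puckering, with little influence from the distant pyrimidine unit. The tert-butyl group pointed away from the ring and seemed unlikely to interfere at the saddle point. Strain in the starting form, easy pyramidalisation at N2 and the lack of any surroundings to support the polar starting form each seemed to trim the barrier a little. At the transition state the forecaster pictured a pyramidal nitrogen and a bond stretched by the loss of its double character.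

The energies come first. Energies are gas-phase electronic energy, counted from the starting form. The computation yields a climb of 19.2 kcal/mol to the saddle point. The barrier is that of one starting conformer. The end minus the start is -0.3 kcal/mol, too little to call one the lower. The guess for the barrier, 15.0 kcal/mol, was 4.2 kcal/mol too low.

The geometry comes next, starting with the moving bond. C5-N2 moves from 1.36 Å through 1.42 Å at the saddle to 1.36 Å. The forecast of 1.44 Å for the axis at the saddle point ended up 0.02 Å too long. The torsion angle O4-C5-N2-C6 is about 5° before the turn, 68° at the transition state and about -170° after the turn. The dihedral angle O4-C5-N2-C3 reads -62° at the transition state, against about 175° before the turn and about -15° after the turn. At the saddle point both groups on N2 lean toward O4, one on each face of the carbonyl plane. The total of the bond angles around N2 is 359° before the turn, about 340° at the saddle and 355° after the turn. The ester side of C5 completes the picture. C5-O7 reads 1.33 Å in the transition structure, against 1.34 Å before the turn and 1.34 Å after the turn. OrbMol v2 mimics ωB97M-V/def2-TZVPD. The departure from flat about C5-O7 moves from about 5° before the turn to about 0° in the transition structure and to about 5° after the turn. Only one of the two paths over the top was calculated.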